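What happens to the atoms in this step, and how far does its barrier move from one kind of calculation to another?

Start with the groups that sit on the reacting atoms in `CCC[C:4](=[O:3])[N-:2][N+:5]#[C:8]c1ccccc1>>CCC[c:4]1[o:3][c:8](-c2ccccc2)[n:5][n:2]1`. The step drawn here, read from left to right, is a ring closure of an N-acyl nitrile imine to a 1,3,4-oxadiazole.

Take the chain from one end. C4 is a carbonyl carbon: it carries a propyl group, a double bond to O3 and a single bond to N2. N2 bears the formal negative charge, and it has no hydrogen and no further substituent. Next to it stands N5, with the formal positive charge and a triple bond to C8. C8 carries a phenyl ring. The reacting chain therefore runs O3, C4, N2, N5, C8, with the carbonyl oxygen at one end and the phenyl-bearing carbon at the other.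

One bond forms as drawn: C8-O3, which joins those two ends, so a ring closes. No bond breaks. The other three changes are changes of order. C4-O3 drops to a single bond. N2-C4 rises to a double bond. C8-N5, a triple bond on the left of the arrow, appears as a double bond when the product ring is written with alternating bonds. Both formal charges are gone on the right.

The product `CCC[c:4]1[n:2][n:5][c:8](-c2ccccc2)[o:3]1` has a new five-membered ring, with O3 now bonded to two carbons, C4 and C8. C4 bears the propyl group in that ring, C8 bears the phenyl ring, and N2 and N5 are neutral ring nitrogens.

Counted from the reactant at its lowest located minimum: electronic energies, gas phase, geometries from B3LYP-D3(BJ)/def2-SVP throughout. This step's barrier is 8.6 kcal/mol at M06-2X/def2-TZVP and 5.5 kcal/mol at ωB97M-V/def2-TZVP: it moves by -3.1 kcal/mol. Over 97 steps of the class, computed alike, that change has a median of -3.2 kcal/mol; its middle eight tenths run from -3.4 kcal/mol to -3.1 kcal/mol: this step lies at the upper edge of that span. For a next step of this class computed alike: add the class's median to the barrier at M06-2X/def2-TZVP and allow for 0.2 kcal/mol: in eight of ten or more of these steps the sum lay that near the barrier at ωB97M-V/def2-TZVP. This step's own sum, 5.4 kcal/mol, misses its barrier at ωB97M-V/def2-TZVP by 0.1 kcal/mol: within the allowance; with nothing added the two barriers lie 3.1 kcal/mol apart; this step is itself among the 97 steps counted.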